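`C[N+:6](=[CH2:1])[N-:3]C(=O)C(F)(F)F.c1cc(C[C:5]#[CH:9])co1>>C[N:6]1[CH2:1][C:5](Cc2ccoc2)=[CH:9][N:3]1C(=O)C(F)(F)F`

`C[N+:6](=[CH2:1])[N-:3]C(=O)C(F)(F)F.FC(F)(F)OC[C:5]#[CH:9]>>C[N:6]1[CH2:1][C:5](COC(F)(F)F)=[CH:9][N:3]1C(=O)C(F)(F)F`

The two reactions drawn here belong to one class: read from left to right, each is a 1,3-dipolar cycloaddition of an azomethine imine to an alkyne.

Single change between the two structures: the group on the methylene of the alkyne partner. The 3-furyl member has a 3-furyl group there, a five-membered ring of four carbons and one oxygen, attached through a ring carbon. The trifluoromethoxy member has a trifluoromethoxy group there, attached through its oxygen, whose other neighbour is a carbon with three fluorines. The rest of the two drawings is the same.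

The partner common to both is the azomethine imine. C1 is a methylene end, doubly bonded to N6. N6 carries a methyl group and the formal positive charge. N3, bonded to N6, carries the formal negative charge and a trifluoroacetyl group. The alkyne in each member is terminal: C9 bears a hydrogen, C5 bears the methylene.

Two bonds form: C1-C5 and N3-C9. No bond breaks outright. C1-N6 drops to a single bond, and C5-C9, triple as drawn, becomes a double bond.

Now the position of the changed group: it is on none of the labelled atoms. C5 gains a bond, the methylene sits next to C5, and the group sits on that methylene, one atom further off.

Each product is a neutral five-membered ring, running N6, C1, C5, C9, N3 and back to N6, with its double bond between C5 and C9. The methyl group stays on N6, the trifluoroacetyl group on N3, and C5 keeps the methylene with the member's group.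

The energies in both media rest on the geometries optimised in the gas phase; electronic energy and the level B3LYP-D3(BJ)/def2-SVP apply to every barrier here; no lower barrier is named where the two lie within 1.0 kcal/mol; for either member a barrier is the height above the separated molecules.

In the gas phase the barrier is 5.1 kcal/mol for the 3-furyl member and 2.9 kcal/mol for the trifluoromethoxy member, a gap of 2.2 kcal/mol with the trifluoromethoxy member as the lower.

For the 3-furyl member the barrier in a conductor-like polarizable continuum model of toluene is 7.7 kcal/mol, for the trifluoromethoxy member it is 5.8 kcal/mol; between the two lies a gap of 1.9 kcal/mol, the trifluoromethoxy member being the lower.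

From the gas phase to the conductor-like model of toluene the 3-furyl member's barrier moves by +2.6 kcal/mol and the trifluoromethoxy member's by +2.9 kcal/mol; taken as the trifluoromethoxy member's barrier less the 3-furyl member's, the gap is -2.2 kcal/mol in the gas phase and -1.9 kcal/mol in the conductor-like model of toluene, a move of 0.3 kcal/mol.

Taking the counted pairs of the class together, 150 pairs of 171 reactions, a barrier's move has a median size of 1.8 kcal/mol, a gap's move one of 0.3 kcal/mol, and eight of ten gaps move by no more than 0.7 kcal/mol; the order that is called in the gas phase, in 104 pairs, stands in the conductor-like model of toluene in 92, is turned round in none and is too close to call in 12; this pair is one of those counted.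

For a further pair of this class, the gap in the gas phase carries over to the conductor-like model of toluene as it is, within 0.7 kcal/mol in eight cases of ten; the barriers themselves move at least twice as far: 1.8 kcal/mol in the median against 0.3 kcal/mol; none of these numbers says how accurate the continuum model is.

For this pair the gap's move is 0.3 kcal/mol: within the 0.7 kcal/mol that covers eight cases of ten; the trifluoromethoxy member has the lower barrier in the gas phase and in the conductor-like model of toluene alike: the order holds.

How often such an estimate holds was counted on some computed cases of the class; for further cases it may hold less often.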